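In `CCC[C:2](=[O:4])/[CH:6]=[C:8](/C)[O:1][CH:3]=O>>CCC/[C:2]([O:4][CH:3]=O)=[CH:6]/[C:8](C)=[O:1]` one bond has to be made and one has to be broken: O4-C3 forms and O1-C3 breaks. C3 is the carbon of the acyl group, and it changes partners from O1 to O4. The atoms O1, C8, C6, C2 and O4 form the chain that links the two oxygens, and the bonds along that chain change as well: C2-C6 rises to a double bond, C8-O1 rises to a double bond, O4-C2 drops to a single bond, and C6-C8 drops to a single bond.

The step drawn here, read from left to right, is a 1,5-shift of an acyl group between the two oxygens of an enol ester of a 1,3-dicarbonyl compound.

How high is the saddle point between the two ends, and what does the word barrier stand for here? One and the same saddle point can be quoted as several numbers, each correct for its own kind of energy and its own level. The level is ωB97M-V/def2-TZVP//B3LYP-D3(BJ)/def2-SVP in the gas phase and the energies are given in electronic energy, unless something else is named; a barrier is counted from the reactant at its lowest located minimum. The step faces a 12.0 kcal/mol barrier in electronic energy above the reactant at its lowest located minimum at ωB97M-V/def2-TZVP//B3LYP-D3(BJ)/def2-SVP in the gas phase.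

What becomes of that number when the bare electronic energy gives way to other kinds of energy? The next kind gives a 12.1 kcal/mol barrier in electronic energy with zero-point energy above the reactant at its lowest located minimum at ωB97M-V/def2-TZVP//B3LYP-D3(BJ)/def2-SVP in the gas phase. The enthalpy of activation is the heat taken up at constant pressure in going from the reactant to the transition state. The calculation then has an 11.5 kcal/mol barrier in enthalpy above the reactant at its lowest located minimum at ωB97M-V/def2-TZVP//B3LYP-D3(BJ)/def2-SVP in the gas phase. Free energy comes next, with a 13.3 kcal/mol barrier in free energy (harmonic, 1 atm) above the reactant at its lowest located minimum at ωB97M-V/def2-TZVP//B3LYP-D3(BJ)/def2-SVP in the gas phase. The other standard state goes with a 13.3 kcal/mol barrier in free energy (harmonic, 1 M) above the reactant at its lowest located minimum at ωB97M-V/def2-TZVP//B3LYP-D3(BJ)/def2-SVP in the gas phase. Once the low modes are treated differently, the step shows a 13.0 kcal/mol barrier in free energy (low modes after Grimme, 1 atm) above the reactant at its lowest located minimum at ωB97M-V/def2-TZVP//B3LYP-D3(BJ)/def2-SVP in the gas phase. The same treatment at the other standard state has a 13.0 kcal/mol barrier in free energy (low modes after Grimme, 1 M) above the reactant at its lowest located minimum at ωB97M-V/def2-TZVP//B3LYP-D3(BJ)/def2-SVP in the gas phase.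

And what do other levels say about the same structures? On the geometries optimised at B3LYP-D3(BJ)/def2-SVP, the saddle point's and those of the minima on both sides, the barrier in electronic energy above the reactant at its lowest located minimum in the gas phase comes to 10.4 kcal/mol at B3LYP-D3(BJ)/def2-SVP, 9.8 kcal/mol at B3LYP-D3(BJ)/6-31G(d), 13.7 kcal/mol at M06-2X/def2-TZVP, 9.2 kcal/mol at PBE0-D3(BJ)/def2-TZVP and 12.0 kcal/mol at ωB97M-V/def2-TZVP. Three comparisons come next. In the first comparison, in electronic energy in the gas phase, the change from B3LYP-D3(BJ)/def2-SVP to B3LYP-D3(BJ)/6-31G(d)//B3LYP-D3(BJ)/def2-SVP moves the barrier, counted from the reactant at its lowest located minimum, by 0.7 kcal/mol, which counts as about the same. In the second, in electronic energy in the gas phase, the change from B3LYP-D3(BJ)/def2-SVP to M06-2X/def2-TZVP//B3LYP-D3(BJ)/def2-SVP raises the barrier, counted from the reactant at its lowest located minimum, by 3.2 kcal/mol. In the third, in electronic energy in the gas phase, the change from B3LYP-D3(BJ)/def2-SVP to PBE0-D3(BJ)/def2-TZVP//B3LYP-D3(BJ)/def2-SVP lowers the barrier, counted from the reactant at its lowest located minimum, by 1.3 kcal/mol.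

Where does the step lead once the acyl group has arrived on O4?

The path shows a reaction energy of 0.8 kcal/mol in electronic energy between the minima at the two ends of the path at B3LYP-D3(BJ)/def2-SVP in the gas phase.

The step has a reaction energy of 1.4 kcal/mol in electronic energy between the minima at the two ends of the path at ωB97M-V/def2-TZVP//B3LYP-D3(BJ)/def2-SVP in the gas phase.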